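We have `C/[CH:5]=[N:9]\[C:8](C)=[C:3](\C)N>>C[CH:5]1[N:9]=[C:8](C)[C:3]1(C)N` on the board, and we start with the groups. C5 carries a methyl group and one hydrogen and is doubly bonded to N9. N9 links on to C8, which carries a methyl group and is doubly bonded to C3. C3 carries a methyl group and an amino group.

Now the right-hand side. C3-C5 is a new bond, C8-C3 drops to a single bond, C8-N9 rises to a double bond, and C5-N9 drops to a single bond. The atoms C5, N9, C8 and C3 make up a four-membered ring in the drawn product, and C3 still holds its methyl and amino groups.

At the saddle point between the two structures, the reacting atoms form a ring of four atoms. That saddle point and the minima on both sides were optimised at B3LYP-D3(BJ)/def2-SVP, and every other level here is a single point on those geometries. How high is the barrier to this ring closure at each level? How far does the number differ from level to level? And how do the two ends of the path stand to each other? Unless something else is named, an energy here is an electronic energy at B3LYP-D3(BJ)/def2-SVP in the gas phase, and a barrier is counted from the minimum at the reactant end of the path.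

We take the shifts one at a time. For the dispersion term the calculation finds that at B3LYP-D3(BJ)/def2-SVP, in electronic energy, the D3(BJ) dispersion term moves the barrier, counted from the minimum at the reactant end of the path, by 0.3 kcal/mol, which counts as about the same. One more shift remains. Here the computed result is that, in electronic energy in the gas phase, the change from B3LYP-D3(BJ)/def2-SVP to ωB97M-V/def2-TZVP//B3LYP-D3(BJ)/def2-SVP raises the barrier, counted from the minimum at the reactant end of the path, by 1.1 kcal/mol.

Now the barriers themselves, as computed: on the geometries optimised at B3LYP-D3(BJ)/def2-SVP, the saddle point's and those of the minima on both sides, the barrier in electronic energy above the minimum at the reactant end of the path in the gas phase comes to 48.4 kcal/mol at B3LYP-D3(BJ)/def2-SVP, 48.7 kcal/mol at B3LYP/def2-SVP and 49.5 kcal/mol at ωB97M-V/def2-TZVP.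

We turn to the two ends of the path. The step comes with a reaction energy of 6.2 kcal/mol in electronic energy between the minima at the two ends of the path at B3LYP-D3(BJ)/def2-SVP in the gas phase. Beside it the calculation places a reaction energy of 5.8 kcal/mol in electronic energy between the minima at the two ends of the path at B3LYP/def2-SVP//B3LYP-D3(BJ)/def2-SVP in the gas phase. Closing the list on the board, we write a reaction energy of 0.5 kcal/mol in electronic energy between the minima at the two ends of the path at ωB97M-V/def2-TZVP//B3LYP-D3(BJ)/def2-SVP in the gas phase.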